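`CC(=O)[N-:1]/[N+:3](C)=[N:6]/C.C/[CH:8]=[CH:7]/CC#N`

An acetyl group sits on N1, methyl groups sit on N3 and N6, a methyl group sits on C8 and a cyanomethyl group sits on C7 in `CC(=O)[N-:1]/[N+:3](C)=[N:6]/C.C/[CH:8]=[CH:7]/CC#N>>CC(=O)[N:1]1[N:3](C)[N:6](C)[C@H:8](C)[C@H:7]1CC#N`. As drawn, from left to right, this step is a 1,3-dipolar cycloaddition of an azimine to an alkene. In the azimine, `C/[N:6]=[N+:3](\C)[N-:1]C(C)=O`, the three nitrogen atoms N1, N3 and N6 form an open chain with N3 at its centre. N1 stands at one end of the chain, carries the formal negative charge and is bonded to the carbonyl carbon of the acetyl group. N3 carries the formal positive charge and its methyl group, and it is joined to N1 by a single bond and to N6 by a double bond. N6 stands at the other end and bears its methyl group. The two formal charges cancel, and the molecule is neutral overall. The alkene, `C/[CH:8]=[CH:7]/CC#N`, has its double bond between C7 and C8, drawn trans, and each of these two carbons carries one hydrogen. A methylene carbon lies between C7 and the cyano group. Two bonds form: N6-C8 and N1-C7. N6-N3 drops to a single bond, and C8-C7 drops to a single bond. N3-N1 is drawn as a single bond on both sides of the arrow. The product, `CC(=O)[N:1]1[C@H:7](CC#N)[C@@H:8](C)[N:6](C)[N:3]1C`, holds a new ring of five atoms, in the sequence N1, N3, N6, C8, C7, and it carries no formal charge. N1 now bears C7, N6 now bears C8, and C7 and C8 are drawn as stereocentres. Gas phase, electronic energies, barriers from the separated molecules; the geometries come from B3LYP-D3(BJ)/def2-SVP. The transition state computed for this step is the endo one. 15.0 kcal/mol at M06-2X/def2-TZVP, 14.4 kcal/mol at ωB97M-V/def2-TZVP: this step's barrier moves by -0.6 kcal/mol between the two. That move has a median of -0.6 kcal/mol in its class (162 steps computed alike) and runs from -1.4 kcal/mol to +0.2 kcal/mol in eight of ten: this step lies inside that span. In eight of ten or more of these steps the class's median, added to the barrier at M06-2X/def2-TZVP, gave the barrier at ωB97M-V/def2-TZVP to within 0.8 kcal/mol: on a next step of the class computed alike allow for that much. For this step the sum is 14.4 kcal/mol and the barrier at ωB97M-V/def2-TZVP 14.4 kcal/mol: 0.0 kcal/mol apart, within the allowance; without the median added the miss is 0.6 kcal/mol; this step is one of the 162 steps counted.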